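`C[C@@H:7]1[CH:3]=[C:6](C(F)(F)F)[CH2:4][O:9][C:5]1=O>>C/[CH:7]=[CH:3]\[C:6](C(F)(F)F)=[CH2:4].O=[C:5]=[O:9]`

`C[Si](C)(C)[C:6]1=[CH:3][C@H:7](C)[C:5](=O)[O:9][CH2:4]1>>C[Si](C)(C)[C:6](/[CH:3]=[CH:7]\C)=[CH2:4].O=[C:5]=[O:9]`

The two reactions shown share their class: either one, taken from left to right as drawn, is a retro-hetero-Diels-Alder loss of carbon dioxide from a 3,6-dihydro-2-pyranone to a diene.

Apart from the opposite configuration drawn at C7, which does not affect the reaction energies, the single change between the two structures is the group on C6: the trifluoromethyl member has a trifluoromethyl group there, the trimethylsilyl member a trimethylsilyl group. On the left-hand side of each reaction stands one molecule, a six-membered ring with one oxygen in it, a carbonyl group beside that oxygen and a methyl group on the ring carbon at the other side of that carbonyl. On the right-hand side stand two molecules: an open-chain diene that carries the changed group, and carbon dioxide, built from C5, O9 and the carbonyl oxygen. In both reactions C7-C5 breaks and C4-O9 breaks, which opens the ring at two places. C7-C3 rises to a double bond, C6-C4 rises to a double bond, and O9-C5 rises to a double bond. C3-C6 drops to a single bond. The changed group sits on C6 on both sides, and C6 is itself an atom whose bonds change: on the left it is double-bonded to C3 and single-bonded to C4, on the right the reverse. C4, next to it, is an end of one broken bond; C7 and C5, the ends of the other, lie further off.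

Neither the kind of energy nor the medium changes: each number is an electronic reaction energy in the gas phase; reaction energies are ranked with their signs, the more negative being the lower, and not ranked at 1.0 kcal/mol or less apart; reactants and products keep the structures optimised at B3LYP-D3(BJ)/def2-SVP, at whichever level their energy is computed; for both members the reaction energy is taken between the separate, relaxed molecules of the two sides, right-hand side less left-hand side.

At M06-2X/def2-TZVP, 2.0 kcal/mol is computed as the reaction energy of the trifluoromethyl member, 4.2 kcal/mol as that of the trimethylsilyl member: a difference of 2.2 kcal/mol, and the trifluoromethyl member lies lower.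

For the reaction energy at ωB97M-V/def2-TZVP the calculation returns 2.3 kcal/mol for the trifluoromethyl member and 4.3 kcal/mol for the trimethylsilyl member: the trifluoromethyl member is lower in reaction energy by 2.0 kcal/mol.

The difference, the trimethylsilyl member's reaction energy less the trifluoromethyl member's, is itself a reaction energy: that of a formal exchange, the trimethylsilyl member's reaction run forwards and the trifluoromethyl member's run backwards.

The shifts from M06-2X/def2-TZVP to ωB97M-V/def2-TZVP are +0.3 kcal/mol (the trifluoromethyl member) and +0.1 kcal/mol (the trimethylsilyl member); that takes the difference from +2.2 kcal/mol to +2.0 kcal/mol: a change of 0.2 kcal/mol.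

From 306 reactions of this class 387 pairs were formed and counted: a reaction energy shifts by 0.3 kcal/mol in the median, a difference by 0.3 kcal/mol (sizes only); eight in ten differences change by 0.6 kcal/mol at most; a lower member can be named at M06-2X/def2-TZVP in 272 pairs: at ωB97M-V/def2-TZVP the same member is lower in 255, the other in none, and the call is too close in 17; that count includes this pair.

For a pair of the class that was not counted, carry the difference at M06-2X/def2-TZVP over unchanged; eight times out of ten the difference at ωB97M-V/def2-TZVP lies within 0.6 kcal/mol of that; in 255 of the 272 ranked pairs the lower member stays the same; single reaction energies are shifted no more than differences in this class: 0.3 kcal/mol against 0.3 kcal/mol in the median; the counts compare one setting with the other and give no verdict on either level.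

Carried over unchanged, this pair's difference would be off by 0.2 kcal/mol, within the 0.6 kcal/mol allowed; and the trifluoromethyl member keeps the lower reaction energy from M06-2X/def2-TZVP to ωB97M-V/def2-TZVP.

How often such an estimate holds was counted on some computed cases of the class; for further cases it may hold less often.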